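What could the forecaster see, and what not? It saw the drawn reactant `[H]/[N:2]=[C:9](\C=C)C[CH:6](N)[NH2:8]` and the drawn product `[H]/[N:8]=[C:6](\N)C[CH:9](C=C)[NH2:2]`, the list of bonds that change, and the method to be used. It saw no geometry and no energy.

What do the drawings alone say? In the reactant C6 bears H6, an amino group and the nitrogen N8, which in turn bears H8. C9 is doubly bonded to N2 and carries a vinyl group. One methylene group sits between C6 and C9. In the product the former H6 is bonded to C9 and the former H8 to N2. So C6-H6 breaks and C9-H6 forms, N8-H8 breaks and N2-H8 forms. C9-N2 drops to a single bond, and C6-N8 rises to a double bond. The reacting atoms N8, C6, H6, C9, N2 and H8 make a ring of six.

How high did the forecaster think the barrier would be, and on what grounds? The forecaster pictured H6 as a hydride-like particle handed between two carbons that are one methylene apart. It reasoned that this would force a tight arrangement with a bent carbon-hydrogen-carbon triad, and that this cost should decide the height. The forecaster thought the accompanying proton transfer from N8 to N2 would be comfortable and should help. It expected the product to be the more stable side, which should also take something off the barrier.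

What about the geometry? The forecaster expected C6-H6 to be stretched moderately and C9-H6 to be somewhat longer than that. It reasoned that the constrained arrangement should keep the two distances alike, so it guessed a central transition state.

Now to the calculation. What has to be known about the saddle point is where the two hydrogens sit. The calculated geometry shows C6-H6 at 1.74 Å and N8-H8 at 1.05 Å and C9-H6 at 1.45 Å and N2-H8 at 1.82 Å at the transition state. Distances alone do not say what share of each bond is there, and for that a definition is needed: by bond order is meant the Wiberg bond order in the IAO basis, by charge the IAO charge, at B3LYP-D3(BJ)/def2-SVP on the data set's geometries. For the hydrogen between the carbons, the calculation gives a C6-H6 bond order of 0.28 at the transition state and a C9-H6 bond order of 0.47. For the hydrogen between the nitrogens, it gives an N8-H8 bond order of 0.76 and an N2-H8 bond order of 0.14. On how far each carbon-hydrogen bond has changed: C6-H6 stands at 70% of its change in bond order, and C9-H6 stands at 51% of its change in bond order. On the two nitrogen-hydrogen bonds: N8-H8 stands at 13% of its change in bond order, and N2-H8 stands at 11% of its change in bond order. On the two breaking bonds: at the transition state, C6-H6 is further along than N8-H8. On the two forming bonds: C9-H6 is further along than N2-H8 at the transition state. Over all four, on average the four forming and breaking bonds stand at 36% of their change in bond order at the transition state. What does H6 carry? The calculation gives H6 with a charge of -0.10 e, beside C6 with a charge of 0.28 e and C9 with a charge of 0.12 e.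

Before any energy, what is being counted must be fixed: unless something else is named, an energy here is an electronic energy at B3LYP-D3/TZVP in the gas phase, and a barrier is counted from the reactant as the data set optimised it on its own. The saddle point and the energies, at B3LYP-D3/TZVP, come from the RGD1 data set, which assigned the saddle point to this reaction with a trained classifier and reports no path followed from it at a DFT level; ours, on the data set's geometries, are the bond orders and charges, at B3LYP-D3(BJ)/def2-SVP. The data set lists this step in the opposite direction: the side told here as the reactant is the one that it lists as the product, and the barrier told here is counted from the data set's own energies of the saddle point and of that side.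

How high is the saddle point? The calculation gives a 57.4 kcal/mol barrier in electronic energy at B3LYP-D3/TZVP in the gas phase (above the reactant as the data set optimised it on its own). How do the two sides compare? The calculation gives a -7.4 kcal/mol reaction energy in electronic energy at B3LYP-D3/TZVP in the gas phase (between the molecules of the two sides, each as the data set optimised it on its own). For the way back it gives a reverse barrier in electronic energy at B3LYP-D3/TZVP in the gas phase (above the product as the data set optimised it on its own) that comes to 64.8 kcal/mol.

That leaves the verdicts, item by item. On the barrier: the blind forecast of 38.0 kcal/mol for the barrier in electronic energy at B3LYP-D3/TZVP in the gas phase (above the reactant as the data set optimised it on its own) lies 19.4 kcal/mol under the calculated value. On the breaking carbon-hydrogen bond: the blind forecast of 1.36 Å for C6-H6 at the transition state is 0.38 Å shorter than the calculated value. On the forming one: the forecast of 1.45 Å for C9-H6 is exactly the calculated value and counts as a hit. On the position of the saddle point: the blind forecast that the transition state would be central does not hold: this is an early transition state.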